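`CC(=O)[C:2]#[N+:8][O-:4].C[C:1]#[C:9]C1CCC1`

The acetyl group sits on C2, the carbon end of the nitrile oxide, and that carbon is joined through N8 to O4. On the alkyne, C1 carries a methyl group and C9 a cyclobutyl group. As drawn, the step is `CC(=O)[C:2]#[N+:8][O-:4].C[C:1]#[C:9]C1CCC1>>CC(=O)[c:2]1[n:8][o:4][c:1](C)[c:9]1C1CCC1`. As drawn, from left to right, this step is a 1,3-dipolar cycloaddition of a nitrile oxide to an alkyne. C2-C9 and O4-C1 are the two new bonds, and a five-membered ring closes on them.

From these structures the forecaster reasoned that the acetyl group would pull electron density out of the dipole. It expected this to make the dipole a better partner for the alkyne. It reasoned that the two alkyl groups would raise the filled orbital of the triple bond. That orbital match should keep the barrier down. The forecaster expected the substituents on both ends of the alkyne to add to the barrier. It expected the step to run strongly downhill, with two strong new bonds and a stabilised ring in place of the pi bonds of the partners.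

How high is the climb? For the numbers, energies are given in electronic energy at ωB97M-V/def2-TZVP//B3LYP-D3(BJ)/def2-SVP in the gas phase and a barrier is counted from the separated molecules, unless something else is named. The calculation arrives at a barrier of 12.8 kcal/mol at ωB97M-V/def2-TZVP//B3LYP-D3(BJ)/def2-SVP in the gas phase, in electronic energy, above the separated molecules. The blind forecast of 12.0 kcal/mol for the barrier in electronic energy above the separated molecules at ωB97M-V/def2-TZVP//B3LYP-D3(BJ)/def2-SVP in the gas phase lies 0.8 kcal/mol under the calculated value and counts as a hit.

That is one number for one saddle point, and other kinds of energy give others. Zero-point energy is the vibrational energy that a molecule keeps even at absolute zero. With that term included, the saddle point stands at a barrier of 13.5 kcal/mol at ωB97M-V/def2-TZVP//B3LYP-D3(BJ)/def2-SVP in the gas phase, in electronic energy with zero-point energy, above the separated molecules. Enthalpy brings a barrier of 13.0 kcal/mol at ωB97M-V/def2-TZVP//B3LYP-D3(BJ)/def2-SVP in the gas phase, in enthalpy, above the separated molecules. Free energy then gives a barrier of 27.2 kcal/mol at ωB97M-V/def2-TZVP//B3LYP-D3(BJ)/def2-SVP in the gas phase, in free energy (harmonic, 1 atm), above the separated molecules. The treatment of the low modes gives a barrier of 27.3 kcal/mol at ωB97M-V/def2-TZVP//B3LYP-D3(BJ)/def2-SVP in the gas phase, in free energy (low modes after Grimme, 1 atm), above the separated molecules. The standard state comes next, with a barrier of 25.3 kcal/mol at ωB97M-V/def2-TZVP//B3LYP-D3(BJ)/def2-SVP in the gas phase, in free energy (harmonic, 1 M), above the separated molecules and a barrier of 25.4 kcal/mol at ωB97M-V/def2-TZVP//B3LYP-D3(BJ)/def2-SVP in the gas phase, in free energy (low modes after Grimme, 1 M), above the separated molecules.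

Now keep the geometries and change the method. One set of structures, the saddle point and the minima on both sides as optimised at B3LYP-D3(BJ)/def2-SVP, gives a barrier in electronic energy above the separated molecules in the gas phase of 7.8 kcal/mol at B3LYP-D3(BJ)/def2-SVP, 10.6 kcal/mol at B3LYP-D3(BJ)/def2-TZVP, 15.6 kcal/mol at M06-2X/def2-TZVP, 12.4 kcal/mol at ωB97X-D/def2-SVP and 12.8 kcal/mol at ωB97M-V/def2-TZVP. Taken one at a time, set against B3LYP-D3(BJ)/def2-SVP, B3LYP-D3(BJ)/def2-TZVP//B3LYP-D3(BJ)/def2-SVP raises the barrier, counted from the separated molecules, by 2.8 kcal/mol; both barriers are in electronic energy in the gas phase. Next, set against B3LYP-D3(BJ)/def2-SVP, ωB97X-D/def2-SVP//B3LYP-D3(BJ)/def2-SVP raises the barrier, counted from the separated molecules, by 4.6 kcal/mol; both barriers are in electronic energy in the gas phase. Then, set against B3LYP-D3(BJ)/def2-SVP, M06-2X/def2-TZVP//B3LYP-D3(BJ)/def2-SVP raises the barrier, counted from the separated molecules, by 7.8 kcal/mol; both barriers are in electronic energy in the gas phase.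

Past the saddle point lies the product. The step delivers a reaction energy of -87.5 kcal/mol at ωB97M-V/def2-TZVP//B3LYP-D3(BJ)/def2-SVP in the gas phase, in electronic energy, between the separate, relaxed molecules of the two sides. The blind forecast of -72.0 kcal/mol for the reaction energy in electronic energy between the separate, relaxed molecules of the two sides at ωB97M-V/def2-TZVP//B3LYP-D3(BJ)/def2-SVP in the gas phase lies 15.5 kcal/mol over the calculated value. The path itself spans a reaction energy of -80.6 kcal/mol at ωB97M-V/def2-TZVP//B3LYP-D3(BJ)/def2-SVP in the gas phase, in electronic energy, between the minima at the two ends of the path. The same path carries a reaction energy of -74.5 kcal/mol at B3LYP-D3(BJ)/def2-SVP in the gas phase, in electronic energy, between the minima at the two ends of the path.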